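Question: which bonds change in the step `C[CH:3]([CH:1]=[O:9])[C:2](N)=O.[OH2:5]>>C[CH:3]([OH:5])[CH:1]([OH:9])[C:2](N)=O`, and what can be said of its barrier? The steps classed with this one are steps that start from two molecules, taken from a public data set and computed anew; they share one pattern of bonds with it: a carbon-carbon bond forms, a carbon-oxygen bond forms, a hydrogen-oxygen bond forms, a carbon-carbon bond breaks, a hydrogen-oxygen bond breaks and a carbon-oxygen double bond becomes a single bond. Of a structure only the changing bonds, and which of them have an atom in common, decide on membership; 10 non-hydrogen atoms is the largest member's size.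

C1-C2, C3-O5 and O9-H5 are the three bonds to be made; C3-C2 and O5-H5 are the two to be broken, and C1-O9 drops to a single bond. One reactant, `C[CH:3]([CH:1]=[O:9])[C:2](N)=O`, is an aldehyde and a primary amide in one branched molecule. Its carbon C3 bears one hydrogen, a methyl group, the aldehyde carbon C1 and the amide carbon C2. C1 carries one hydrogen and the double-bonded oxygen O9, and C2 carries a carbonyl oxygen and a nitrogen with two hydrogens. The other reactant is water, `[OH2:5]`, whose oxygen O5 bears H5 and one further hydrogen. At the saddle point the reacting atoms form a ring of six atoms. The product, `C[CH:3]([OH:5])[CH:1]([OH:9])[C:2](N)=O`, is an unbranched amide with two hydroxyl groups on neighbouring carbons: C3 now bears O5 with its remaining hydrogen where it held the amide carbon, and C1 bears the amide carbon and the new hydroxyl group of O9 and the former H5.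

Counted from the separated molecules: electronic energies, gas phase, geometries from B3LYP-D3(BJ)/def2-SVP throughout. -0.5 kcal/mol: by so much this step's barrier moves from M06-2X/def2-TZVP, 55.7 kcal/mol, to ωB97M-V/def2-TZVP, 55.2 kcal/mol. The class's own record, 33 steps computed alike: a median move of -0.2 kcal/mol, eight of ten from -0.8 kcal/mol to +0.6 kcal/mol: this step lies inside that span. In the median the class hardly moves, by -0.2 kcal/mol: what matters is the allowance; take the barrier at M06-2X/def2-TZVP of a next step computed alike and add the median of its class; the barrier at ωB97M-V/def2-TZVP should lie within 0.8 kcal/mol of that: it held in eight of ten or more of these steps. Taken as it is, this step's barrier at M06-2X/def2-TZVP misses the one at ωB97M-V/def2-TZVP by 0.5 kcal/mol; the class's median added gives a sum of 55.5 kcal/mol, 0.3 kcal/mol away: within the allowance. The 33 steps counted include this step.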